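In `c1ccc(C[C@H:4]([CH:1]=[CH2:5])[S:8][C:6]#[N:9])cc1>>c1ccc(C/[CH:4]=[CH:1]/[CH2:5][N:9]=[C:6]=[S:8])cc1`, the new bond N9-C5 has to form and the bond S8-C4 has to break. The reactant has one stereogenic carbon, C4, which carries a hydrogen, a benzyl group, the sulfur S8 and a vinyl group made of C1 and C5. S8 links C4 to C6, the carbon of a cyano group whose nitrogen is N9. C1 holds one hydrogen, and C5, the methylene end of the vinyl group, holds two. The phenyl ring is joined to C4 through one methylene carbon. At the transition state the reacting atoms form a ring of six atoms: C4, C1, C5, N9, C6 and S8. Across this ring, C1-C5 drops to a single bond and C4-C1 rises to a double bond, while N9-C6 drops from a triple to a double bond and C6-S8 rises to a double bond. In the product, the C4-C1 double bond is drawn in the (E) form, C5 now bears N9, and S8 is bound to C6 alone.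

For this reaction's class there is a card (a summary in numbers, counted over reactions of one class), made from 35 reactions that we computed ourselves; as drawn, each is a [3,3]-sigmatropic rearrangement of an allylic cyanate or thiocyanate to an isocyanate or isothiocyanate; they all start from an allyl thiocyanate; where a reaction has more than one path, the card counts the one that forms the new stereogenic double bond in the (E) form. A barrier counts from the minimum at the reactant end of the path; all energies are electronic, at ωB97M-V/def2-TZVP//B3LYP-D3(BJ)/def2-SVP in the gas phase. Eight of ten barriers of the card lie between 22.5 kcal/mol and 25.4 kcal/mol; the median is 22.8 kcal/mol. The card checks itself: one member is left out and estimated by the median of the rest, and so each in turn; the mean miss is 1.0 kcal/mol, and for 74% of the members the estimate comes within two kcal/mol. The estimate for this reaction is 22.8 kcal/mol: the median of the members beside it. Computed, this reaction's barrier comes to 24.7 kcal/mol. This reaction's barrier falls inside the span of eight of ten of the card's barriers. At 1.9 kcal/mol too low, the estimate's miss is larger than the card's mean error of 1.0 kcal/mol. At the saddle point, N9-C5 spans 2.16 Å to 2.25 Å over the card's middle eight tenths, is estimated at 2.24 Å and calculated at 2.16 Å; S8-C4 spans 2.60 Å to 2.69 Å over the card's middle eight tenths, is estimated at 2.65 Å and calculated at 2.63 Å.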